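Two bonds have to be made in `COC(=O)c1cccc([C:1]#[N+:7][S-:3])c1.Br[C:8]#[CH:9]>>COC(=O)c1cccc(-[c:1]2[n:7][s:3][cH:9][c:8]2Br)c1`, C1-C8 and S3-C9, and no bond is broken as drawn. On the left, C1 is triply bonded to N7, N7 carries the positive charge, and S3, bonded to N7, carries the negative charge; C8 bears the bromine and is triply bonded to C9, which bears the hydrogen. The product holds a new five-membered ring, with the bromine on a ring carbon next to the carbon that bears the aryl group. The ester group stands outside the bonds drawn as changing. The step drawn here, read from left to right, is a 1,3-dipolar cycloaddition of a nitrile sulfide to an alkyne.

How high is the barrier of this step? And how far does that number move when the kind of energy, the level or the medium is changed, with the saddle point itself kept? The level is ωB97M-V/def2-TZVP//B3LYP-D3(BJ)/def2-SVP in the gas phase and the energies are given in electronic energy, unless something else is named; a barrier is counted from the separated molecules. Counted this way, the step has a 10.9 kcal/mol barrier in electronic energy above the separated molecules at ωB97M-V/def2-TZVP//B3LYP-D3(BJ)/def2-SVP in the gas phase.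

The kinds of energy can now be taken one at a time. Next in line stands an 11.2 kcal/mol barrier in electronic energy with zero-point energy above the separated molecules at ωB97M-V/def2-TZVP//B3LYP-D3(BJ)/def2-SVP in the gas phase, and after it a 10.9 kcal/mol barrier in enthalpy above the separated molecules at ωB97M-V/def2-TZVP//B3LYP-D3(BJ)/def2-SVP in the gas phase. How high is the barrier once free-energy terms enter? The step then has a 21.7 kcal/mol barrier in free energy (harmonic, 1 atm) above the separated molecules at ωB97M-V/def2-TZVP//B3LYP-D3(BJ)/def2-SVP in the gas phase. A different treatment of the low modes brings a 22.9 kcal/mol barrier in free energy (low modes after Grimme, 1 atm) above the separated molecules at ωB97M-V/def2-TZVP//B3LYP-D3(BJ)/def2-SVP in the gas phase. The standard state of a free energy names the reference pressure or concentration to which the value refers, and for dissolved species it is a reference concentration. On that basis the harmonic figure is a 19.8 kcal/mol barrier in free energy (harmonic, 1 M) above the separated molecules at ωB97M-V/def2-TZVP//B3LYP-D3(BJ)/def2-SVP in the gas phase, and the low-mode figure is a 21.0 kcal/mol barrier in free energy (low modes after Grimme, 1 M) above the separated molecules at ωB97M-V/def2-TZVP//B3LYP-D3(BJ)/def2-SVP in the gas phase.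

The same series can be read as shifts at the level of the geometry. At its start, going from electronic energy to electronic energy with zero-point energy at B3LYP-D3(BJ)/def2-SVP in the gas phase moves the barrier, counted from the separated molecules, by 0.3 kcal/mol, which counts as about the same, and going from electronic energy to enthalpy at B3LYP-D3(BJ)/def2-SVP in the gas phase moves the barrier, counted from the separated molecules, by 0.0 kcal/mol, which counts as about the same. For the harmonic treatment, going from electronic energy to free energy (harmonic, 1 atm) at B3LYP-D3(BJ)/def2-SVP in the gas phase raises the barrier, counted from the separated molecules, by 10.8 kcal/mol, and going from electronic energy to free energy (harmonic, 1 M) at B3LYP-D3(BJ)/def2-SVP in the gas phase raises the barrier, counted from the separated molecules, by 8.9 kcal/mol. For the low-mode treatment, going from electronic energy to free energy (low modes after Grimme, 1 atm) at B3LYP-D3(BJ)/def2-SVP in the gas phase raises the barrier, counted from the separated molecules, by 12.0 kcal/mol, and going from electronic energy to free energy (low modes after Grimme, 1 M) at B3LYP-D3(BJ)/def2-SVP in the gas phase raises the barrier, counted from the separated molecules, by 10.1 kcal/mol.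

Which number does each level give when the geometries stay fixed? With the saddle point and the minima on both sides kept as optimised at B3LYP-D3(BJ)/def2-SVP, the barrier in electronic energy above the separated molecules in the gas phase comes to 7.3 kcal/mol at B3LYP-D3(BJ)/def2-SVP, 15.8 kcal/mol at B3LYP/6-31G(d), 7.2 kcal/mol at PBE0-D3(BJ)/def2-SVP, 11.3 kcal/mol at ωB97X-D/def2-SVP and 10.9 kcal/mol at ωB97M-V/def2-TZVP. Each of these can be held against the level that produced the geometry. Set against B3LYP-D3(BJ)/def2-SVP, B3LYP/6-31G(d)//B3LYP-D3(BJ)/def2-SVP raises the barrier, counted from the separated molecules, by 8.4 kcal/mol, both in electronic energy in the gas phase. Set against B3LYP-D3(BJ)/def2-SVP, ωB97X-D/def2-SVP//B3LYP-D3(BJ)/def2-SVP raises the barrier, counted from the separated molecules, by 3.9 kcal/mol, both in electronic energy in the gas phase. Set against B3LYP-D3(BJ)/def2-SVP, PBE0-D3(BJ)/def2-SVP//B3LYP-D3(BJ)/def2-SVP moves the barrier, counted from the separated molecules, by 0.1 kcal/mol, which counts as about the same, both in electronic energy in the gas phase.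

How far does a continuum around the molecules move the barrier? The calculation tries two continuum models for each of two solvents. Going from the gas phase to a conductor-like polarizable continuum model of acetonitrile at B3LYP-D3(BJ)/def2-SVP, in electronic energy, raises the barrier, counted from the separated molecules, by 2.3 kcal/mol, and going from the gas phase to the SMD (solvation model based on density) continuum model of acetonitrile at B3LYP-D3(BJ)/def2-SVP, in electronic energy, raises the barrier, counted from the separated molecules, by 2.2 kcal/mol. Going from the gas phase to a conductor-like polarizable continuum model of toluene at B3LYP-D3(BJ)/def2-SVP, in electronic energy, raises the barrier, counted from the separated molecules, by 1.2 kcal/mol, and going from the gas phase to the SMD (solvation model based on density) continuum model of toluene at B3LYP-D3(BJ)/def2-SVP, in electronic energy, raises the barrier, counted from the separated molecules, by 1.7 kcal/mol.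

The step reaches a reaction energy of -84.5 kcal/mol in electronic energy between the minima at the two ends of the path at ωB97M-V/def2-TZVP//B3LYP-D3(BJ)/def2-SVP in the gas phase. The path shows a reaction energy of -75.5 kcal/mol in electronic energy between the minima at the two ends of the path at B3LYP-D3(BJ)/def2-SVP in the gas phase.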